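I begin at the reactant end of the path, with the step as drawn: `CC[N+:8](=[CH2:4])[O-:9].CC(=O)[C:6](C)=[CH2:3]>>CC[N:8]1[CH2:4][CH2:3][C@:6](C)(C(C)=O)[O:9]1`.

As drawn, from left to right, this step is a 1,3-dipolar cycloaddition of a nitrone to an alkene.

I take the nitrone `[CH2:4]=[N+:8]([O-:9])CC` and read its atoms. N8 carries the ethyl group and a formal plus charge. N8 is double-bonded to C4, a methylene end. N8 is singly bonded to O9, and O9 carries the formal minus charge. Now the alkene `[CH2:3]=[C:6](C)C(C)=O`. C3 is a methylene end, double-bonded to C6. C6 carries a methyl group and the acetyl group.

Now the drawn product. C4 is bonded to C3. O9 is bonded to C6. N8 keeps the ethyl group. C6 keeps the methyl group and the acetyl group. I count the ring of the drawn product: N8, C4, C3, C6, O9. That is five atoms. The formal charges are gone from the drawing. So two bonds form: C4-C3 and O9-C6. C4-N8 drops to a single bond. C3-C6 drops to a single bond.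

That settles the bookkeeping. I fix the terms for the numbers now. From here on, read every energy as electronic energy at B3LYP-D3(BJ)/def2-SVP in the gas phase unless the sentence names something else, and every barrier as measured from the complex of the two partners. Bond orders are Wiberg bond orders in the IAO basis and charges are IAO charges.

I put my eye on C4-C3 and O9-C6 at an opening point of the path. At 3% of the stretch of the path in which the bonds change the electronic energy at B3LYP-D3(BJ)/def2-SVP in the gas phase is 3.6 kcal/mol above the complex of the two partners, with C4-C3 at 2.69 Å (bond order 0.07), O9-C6 at 2.60 Å (0.05).

Where does the transition state lie? The transition state comes at 41% of the stretch of the path in which the bonds change. In the calculation it is exo, with the reacting atoms in a ring of five atoms.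

How high is the barrier? The calculation gives a barrier of 11.1 kcal/mol in electronic energy above the complex of the two partners at B3LYP-D3(BJ)/def2-SVP in the gas phase. Right beside it stands a barrier of 15.7 kcal/mol in electronic energy above the complex of the two partners at ωB97M-V/def2-TZVP//B3LYP-D3(BJ)/def2-SVP in the gas phase.

Which of the two new bonds has come further at that saddle point? At the transition state, C4-C3 is further along than O9-C6.

And is the transition state early or late by bond order? The two forming bonds have made 36% of their change in bond order at the transition state, on average: by that measure (under 40% early, over 60% late) it is early; where it lies on the way, in per cent of the stretch, is another measure.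

Do C4-C3 and O9-C6 change together or one after the other? Along the path C4-C3 changes before O9-C6.

Where along the stretch does each new bond reach the midpoint of its change? C4-C3 has made half of its change by 43% of the stretch of the path in which the bonds change; O9-C6 has made half of its change by 65% of that stretch.

I note the shape of the whole path. The path runs in one stage.

I return to C4-C3 and O9-C6 once more. At 98% of the stretch of the path in which the bonds change the electronic energy at B3LYP-D3(BJ)/def2-SVP in the gas phase is 16.5 kcal/mol below the complex of the two partners, with C4-C3 at 1.55 Å (bond order 0.98), O9-C6 at 1.56 Å (0.84).

The point at 98% of that stretch is not the path's end: its energy stands 7.8 kcal/mol above the minimum at the product end of the path. The whole step comes to a -24.3 kcal/mol reaction energy in electronic energy between the minima at the two ends of the path at B3LYP-D3(BJ)/def2-SVP in the gas phase.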